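Which bonds change between the labelled atoms in the step `C[C@@:4](N)([CH:6]=O)[C@@H:1](C)[OH:9]>>C/[C:4](N)=[CH:1]/C.O=[CH:6][OH:9]`, what barrier do two kinds of calculation give for it, and what carries over to a next step of its class? In the reactant `C[C@@H:1]([OH:9])[C@:4](C)(N)[CH:6]=O`, C4 bears a methyl group, an amino group, the formyl carbon C6 and C1; next to it, C1 bears a methyl group, a hydrogen and the hydroxyl oxygen O9. The bonds that change in this step: a carbon-oxygen bond forms, a carbon-carbon bond breaks, a carbon-oxygen bond breaks and a carbon-carbon single bond becomes a double bond; the members of its class, steps that start from one molecule, drawn from two public data sets and recomputed here, share this pattern. Membership goes by the changing bonds and by which of them share an atom, not by what else the molecule bears; the largest member has 10 non-hydrogen atoms. The aldehyde carbon C6 and the alcohol oxygen O9 stand on neighbouring carbons, so O9 lies three bonds from C6 along the chain O9, C1, C4, C6. Both C4 and C1 are stereocentres as drawn, and C4 carries no hydrogen. C6-O9 forms, C4-C6 breaks, C1-O9 breaks, and C4-C1 rises to a double bond. At the saddle point the reacting atoms C1, C4, C6 and O9 form a ring of four atoms. The products are formic acid `O=[CH:6][OH:9]`, where C6 now bears O9 beside its carbonyl oxygen and its hydrogen, and the enamine `C/[CH:1]=[C:4](/C)N`, whose new double bond joins C4, with its amino and methyl groups, to C1, with its methyl group and hydrogen. Barriers from the minimum at the reactant end of the path, in electronic energy, in the gas phase, on geometries optimised at B3LYP-D3(BJ)/def2-SVP. At M06-2X/def2-TZVP this step's barrier is 61.7 kcal/mol, at ωB97M-V/def2-TZVP 59.4 kcal/mol: a move by -2.3 kcal/mol. Its class, 343 steps computed alike, has a median of -2.2 kcal/mol for that change, with eight of ten from -3.1 kcal/mol to -0.5 kcal/mol: this step lies inside that span. What carries over to a next step computed alike is the barrier at M06-2X/def2-TZVP plus the class's median, with an allowance of 1.7 kcal/mol, as an estimate of the barrier at ωB97M-V/def2-TZVP: in the class itself that held for eight of ten or more of the steps. Two distances for this step: 2.3 kcal/mol between its barriers at M06-2X/def2-TZVP and at ωB97M-V/def2-TZVP as they stand, 0.1 kcal/mol once the median is added (59.5 kcal/mol): the latter is within the allowance. The 343 steps counted include this step.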